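The forecaster in this case could see the structures of both partners and of the product, the bonds that change, the level of theory and the medium; it could see no number from the calculation. The reaction as drawn is `CC[N+:3](=[CH2:7])[O-:9].CCC/[CH:6]=[CH:2]/C>>CCC[C@@H:6]1[O:9][N:3](CC)[CH2:7][C@H:2]1C`. The step drawn here, read from left to right, is a 1,3-dipolar cycloaddition of a nitrone to an alkene. Partner A is `[CH2:7]=[N+:3]([O-:9])CC`, which bears N3, C7 and O9, and partner B is `C/[CH:2]=[CH:6]/CCC`, which bears C2 and C6.

In partner A, C7 is a methylene end joined by a double bond to N3. N3 carries a formal positive charge, an ethyl group and O9, and O9 carries a formal negative charge. In partner B, the double bond joins C2, which bears a methyl group, to C6, which bears a propyl group, and the alkene is drawn trans. As drawn, two bonds form, C7-C2 and O9-C6, and they close a five-membered ring of O9, N3, C7, C2 and C6. C7-N3 drops to a single bond, and so does C2-C6. The product is neutral at N3 and at O9, and the ethyl, methyl and propyl groups all remain as substituents on the ring. Three questions arise from this drawing: how long the new bonds are at the saddle point, how high that point lies, and how far the bonds have changed there.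

The forecaster reasoned that neither partner carried an activating group. It thought that the trans disubstitution of the alkene would add cost at both termini. The barrier should then lie somewhat above that of a monosubstituted alkene. It expected the carbon-carbon bond to be the more developed of the two new bonds, with a forming distance shorter than that of the carbon-oxygen bond. It pictured both new bonds roughly midway between nonbonded and bonded lengths and the pi bonds partly intact. The forecaster concluded that the transition state would be central.

The geometry comes first. In the calculation the path has a single stage, and the saddle point carries a single imaginary frequency of 399i cm-1. The optimised structure has a C7-C2 distance of 2.14 Å at the transition state, set beside a C7-C2 distance of 1.55 Å at the product end of the path. The blind forecast of 2.18 Å for C7-C2 at the transition state proved 0.04 Å too long, which counts as a hit. The oxygen terminus presents an O9-C6 distance of 2.16 Å, alongside an O9-C6 distance of 1.44 Å at the product end of the path. The blind forecast of 2.27 Å for O9-C6 at the transition state proved 0.11 Å too long, which counts as a hit. The motion across the saddle point involves both contacts: C7-C2 makes up 68% of the stretching of the two forming bonds in the imaginary mode, and O9-C6 makes up 32% of the stretching of the two forming bonds in the imaginary mode.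

How high does the saddle point lie? The level is ωB97M-V/def2-TZVP//B3LYP-D3(BJ)/def2-SVP in the gas phase, the energies are given in electronic energy and a barrier is counted from the separated molecules, unless something else is named. A first figure comes out as a barrier that comes to 8.1 kcal/mol above the separated molecules, in electronic energy at B3LYP-D3(BJ)/def2-SVP in the gas phase. This figure can be taken apart into the cost of reshaping each partner and the gain from their contact. The 14.5 kcal/mol of electronic energy to distort partner A, the 9.6 kcal/mol of electronic energy to distort partner B and the electronic interaction energy of -16.0 kcal/mol between them add up to the barrier of 8.1 kcal/mol in electronic energy above the separated molecules at B3LYP-D3(BJ)/def2-SVP in the gas phase. The second figure is a barrier that comes to 13.6 kcal/mol above the separated molecules, in electronic energy at ωB97M-V/def2-TZVP//B3LYP-D3(BJ)/def2-SVP in the gas phase. The blind forecast of 18.0 kcal/mol for the barrier in electronic energy above the separated molecules at ωB97M-V/def2-TZVP//B3LYP-D3(BJ)/def2-SVP in the gas phase proved 4.4 kcal/mol too high. Across the whole step the calculation registers a -35.0 kcal/mol reaction energy between the separate, relaxed molecules of the two sides, in electronic energy at ωB97M-V/def2-TZVP//B3LYP-D3(BJ)/def2-SVP in the gas phase.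

The remaining question concerns the electrons and the bonds at the saddle point. Between the frontier orbitals of the separated partners, the gap from the HOMO of partner A to the LUMO of partner B at B3LYP-D3(BJ)/def2-SVP, 6.7 eV, is larger than the gap from the HOMO of partner B to the LUMO of partner A at B3LYP-D3(BJ)/def2-SVP, 5.9 eV. To read what happens next, note that charges are IAO charges and bond orders are Wiberg bond orders in the IAO basis, at B3LYP-D3(BJ)/def2-SVP. Partner A has taken up 0.03 e of charge at the transition state, and partner B has given up 0.03 e of charge at the transition state. The new bonds show C7-C2 with a bond order of 0.41 at the transition state and O9-C6 with a bond order of 0.32. The bonds of the two partners show C7-N3 with a bond order of 1.36, C2-C6 with a bond order of 1.49 and N3-O9 with a bond order of 1.21. As to the distance travelled along the path, C7-C2 has made 42% of its change in bond order, and O9-C6 has made 34% of its change in bond order. The two forming bonds show a synchronicity of 0.90 at the transition state. On average the two forming bonds stand at 38% of their change in bond order at the transition state. The blind forecast that the transition state would be central does not hold: the transition state is early.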